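In `C/[N:7]=[CH:8]/O.N=[C:9]=[O:4]>>[H]/N=[C:9]1/[O:4][CH:8](O)[N:7]1C` the bonds to be made are N7-C9 and C8-O4, while C9-O4 and C8-N7 each drop to a single bond. A carbon-nitrogen bond forms, a carbon-oxygen bond forms, a carbon-nitrogen double bond becomes a single bond and a carbon-oxygen double bond becomes a single bond: this step and the other members of its class, steps that start from two molecules, taken from a public data set and computed anew, share this pattern of bonds. Membership goes by the changing bonds and by which of them share an atom, not by what else the molecules bear; the largest member has 9 non-hydrogen atoms.

One partner, `C/[N:7]=[CH:8]/O`, is an open chain of four non-hydrogen atoms. A methyl group stands on N7, and a double bond joins N7 to C8. C8 carries one hydrogen and a hydroxyl group. The other partner, `N=[C:9]=[O:4]`, has three non-hydrogen atoms: C9 stands between O4 and a nitrogen that carries one hydrogen, with a double bond to each. Neither molecule bears a formal charge. At the saddle point N7, C8, O4 and C9 make up a ring of four atoms.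

The product, `[H]/N=[C:9]1/[O:4][CH:8](O)[N:7]1C`, holds a new four-membered ring. In it N7 bears the methyl group and is bonded to both ring carbons. C8 now has four single bonds, to its hydrogen, its hydroxyl group, N7 and O4. O4 links C8 and C9, and C9 bears, outside the ring, a double bond to the nitrogen with its hydrogen.

Both barriers are electronic energies in the gas phase, counted from the separated molecules, on geometries from B3LYP-D3(BJ)/def2-SVP. This step's barrier is 38.9 kcal/mol at B3LYP-D3(BJ)/def2-SVP and 41.9 kcal/mol at ωB97M-V/def2-TZVP: it moves by +3.0 kcal/mol. Over 88 steps of the class, computed alike, that change has a median of +1.0 kcal/mol; its middle eight tenths run from -0.4 kcal/mol to +2.4 kcal/mol: this step lies over the upper end of that span. Here the allowance outweighs the class's median move, +1.0 kcal/mol; for a next step computed alike expect the barrier at ωB97M-V/def2-TZVP within 1.4 kcal/mol of its barrier at B3LYP-D3(BJ)/def2-SVP plus the class's median: eight of ten or more of the counted steps lay inside. Left as it stands, this step's 38.9 kcal/mol at B3LYP-D3(BJ)/def2-SVP lies 3.0 kcal/mol from its barrier at ωB97M-V/def2-TZVP; adding the median gives 39.9 kcal/mol and leaves 2.0 kcal/mol: outside the allowance. This step is itself among the 88 steps counted.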